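Student: When someone quotes "the barrier" for this cycloaddition, which number do they mean?

Tutor: Start with the structures. In `C[C:7]#[N+:1][CH2-:3]` the carbon C7 carries a methyl group and is triply bonded to N1, which bears the formal positive charge. Next to N1 stands the methylene carbon C3 with the formal negative charge. In `C[C:2]1=[CH:6]C1` the ring has three members; its double bond joins C2, which carries a methyl group, and C6, which carries a hydrogen. The product `C[C:7]1=[N:1][CH2:3][C@:2]2(C)C[C@H:6]12` tells what must happen. C7-C6 forms and C3-C2 forms, C7-N1 drops to a double bond, and C6-C2 drops to a single bond. A five-membered ring results, fused to the three-membered ring that stays.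

A forecaster who saw only these structures reasoned that this kind of dipole should need scant activation even with a plain alkene. It reasoned that the ring alkene should be unusually ready to react, since turning it into a ring alkane would release part of what its angles store. The barrier was therefore expected to be small. For the reaction energy, the forecaster argued that trading two pi bonds for two sigma bonds should already release a great deal. It thought that the relief in the small ring would add to this, and that the fused product would keep a part back.

Now a convention is needed: energies are given in electronic energy at ωB97M-V/def2-TZVP//B3LYP-D3(BJ)/def2-SVP in the gas phase, unless something else is named, and a barrier is counted from the separated molecules. For the saddle point the calculation finds a barrier in electronic energy above the separated molecules at ωB97M-V/def2-TZVP//B3LYP-D3(BJ)/def2-SVP in the gas phase that comes to 4.2 kcal/mol. The blind forecast of 6.0 kcal/mol for the barrier in electronic energy above the separated molecules at ωB97M-V/def2-TZVP//B3LYP-D3(BJ)/def2-SVP in the gas phase was 1.8 kcal/mol too high, which counts as a hit. The two sides are separated by a reaction energy of -102.6 kcal/mol in electronic energy between the separate, relaxed molecules of the two sides at ωB97M-V/def2-TZVP//B3LYP-D3(BJ)/def2-SVP in the gas phase. On that quantity, the blind forecast of -75.0 kcal/mol for the reaction energy in electronic energy between the separate, relaxed molecules of the two sides at ωB97M-V/def2-TZVP//B3LYP-D3(BJ)/def2-SVP in the gas phase was 27.6 kcal/mol too high.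

Next, walk through the kinds of energy. With vibrations at rest counted in, one has a barrier in electronic energy with zero-point energy above the separated molecules at ωB97M-V/def2-TZVP//B3LYP-D3(BJ)/def2-SVP in the gas phase that comes to 5.2 kcal/mol. The thermal step leads to a barrier in enthalpy above the separated molecules at ωB97M-V/def2-TZVP//B3LYP-D3(BJ)/def2-SVP in the gas phase that comes to 4.7 kcal/mol. The free energy of activation is the free energy of the saddle point minus that of the starting molecules. Here it appears as a barrier in free energy (harmonic, 1 atm) above the separated molecules at ωB97M-V/def2-TZVP//B3LYP-D3(BJ)/def2-SVP in the gas phase that comes to 16.8 kcal/mol. Treating the soft vibrations differently yields a barrier in free energy (low modes after Grimme, 1 atm) above the separated molecules at ωB97M-V/def2-TZVP//B3LYP-D3(BJ)/def2-SVP in the gas phase that comes to 17.2 kcal/mol. Changing the standard state of the harmonic value leaves a barrier in free energy (harmonic, 1 M) above the separated molecules at ωB97M-V/def2-TZVP//B3LYP-D3(BJ)/def2-SVP in the gas phase that comes to 14.9 kcal/mol.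

Then the level of theory, on the same geometries: the barrier in electronic energy above the separated molecules in the gas phase, always with the saddle point and the minima on both sides as optimised at B3LYP-D3(BJ)/def2-SVP, comes to 1.6 kcal/mol at B3LYP-D3(BJ)/def2-SVP, 4.3 kcal/mol at M06-2X/def2-TZVP, 4.4 kcal/mol at ωB97X-D/6-311+G(d,p) and 4.2 kcal/mol at ωB97M-V/def2-TZVP. Against the geometry's own level, in electronic energy in the gas phase, the change from B3LYP-D3(BJ)/def2-SVP to M06-2X/def2-TZVP//B3LYP-D3(BJ)/def2-SVP raises the barrier, counted from the separated molecules, by 2.7 kcal/mol. Likewise, in electronic energy in the gas phase, the change from B3LYP-D3(BJ)/def2-SVP to ωB97X-D/6-311+G(d,p)//B3LYP-D3(BJ)/def2-SVP raises the barrier, counted from the separated molecules, by 2.8 kcal/mol.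

Finally the medium. Going from the gas phase to the SMD (solvation model based on density) continuum model of toluene at B3LYP-D3(BJ)/def2-SVP, in electronic energy, raises the barrier, counted from the separated molecules, by 1.6 kcal/mol. For the other solvent, going from the gas phase to the SMD (solvation model based on density) continuum model of acetonitrile at B3LYP-D3(BJ)/def2-SVP, in electronic energy, raises the barrier, counted from the separated molecules, by 1.7 kcal/mol.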